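I start with what is drawn. I read `CC[C:5]#[N+:4][CH2-:6]` to begin with. C5 carries an ethyl group. It has a triple bond to N4, and N4 carries the formal positive charge. C6 stands on the other side of N4. It is a methylene end with the formal negative charge and nothing else on it.

Then I read `O=[N+]([O-])[C:3]1=[CH:9]CCC1`. The ring of this molecule has five members. C3 carries the nitro group. C9 is joined to C3 by the double bond, and it carries one hydrogen and no group beyond the ring.

So I have two ends on one molecule and two ring carbons on the other. Two bonds must form, and each end needs a ring carbon. I see two ways to pair them.

One way is `CC[C:5]#[N+:4][CH2-:6].O=[N+]([O-])[C:3]1=[CH:9]CCC1>>CC[C:5]1=[N:4][CH2:6][C@H:9]2CCC[C@@:3]12[N+](=O)[O-]`. Here C5-C3 forms and C6-C9 forms. I call it the nitro-bearing carbon at substituted carbon path. The other way is `CC[C:5]#[N+:4][CH2-:6].O=[N+]([O-])[C:3]1=[CH:9]CCC1>>CC[C:5]1=[N:4][CH2:6][C@:3]2([N+](=O)[O-])CCC[C@H:9]12`. Here C5-C9 forms and C6-C3 forms. I call it the nitro-bearing carbon at unsubstituted carbon path. In each of them, C3-C9 drops to a single bond and N4-C5 drops to a double bond.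

What could be expected before any energy is known? The forecaster reasoned that C5 would hold the larger share of the highest occupied orbital of its molecule. It reasoned that the nitro group would make C9 the electrophilic carbon, with the largest empty-orbital coefficient. The forecaster argued that matching those two coefficients would favour joining C5 to C9. It thought that joining C5 to C3 would put two fully substituted centres next to each other. The forecaster judged that the ethyl group would then press against the nitro group. The forecaster expected that the nitro-bearing carbon at unsubstituted carbon path would have the lower barrier.

Now I need energies. The level is ωB97M-V/def2-TZVP//B3LYP-D3(BJ)/def2-SVP in the gas phase, the energies are given in electronic energy and a barrier is counted from the separated molecules, unless something else is named. The blind forecast that the nitro-bearing carbon at unsubstituted carbon path would have the lower barrier does not hold: the barrier in electronic energy above the separated molecules at ωB97M-V/def2-TZVP//B3LYP-D3(BJ)/def2-SVP in the gas phase on the nitro-bearing carbon at substituted carbon path, -1.7 kcal/mol, and that on the nitro-bearing carbon at unsubstituted carbon path, -2.2 kcal/mol, are about the same.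

I put the gap into one line of its own. The barrier in electronic energy above the separated molecules at ωB97M-V/def2-TZVP//B3LYP-D3(BJ)/def2-SVP in the gas phase of the nitro-bearing carbon at unsubstituted carbon path and that of the nitro-bearing carbon at substituted carbon path lie 0.5 kcal/mol apart, which counts as about the same. I commit to that and name no path. The nitro-bearing carbon at unsubstituted carbon path and the nitro-bearing carbon at substituted carbon path lie too close to name a winner.

Now I go to the transition states. By bond order is meant the Wiberg bond order in the IAO basis, by charge the IAO charge, at B3LYP-D3(BJ)/def2-SVP.

I take the path that joins C5 to C3. C5-C3 stands at 12% of its change in bond order at the transition state of the nitro-bearing carbon at substituted carbon path. C6-C9 stands at 23% of its change in bond order.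

I turn to the path that joins C5 to C9. C5-C9 stands at 21% of its change in bond order at the transition state of the nitro-bearing carbon at unsubstituted carbon path. C6-C3 stands at 9% of its change in bond order.

Where does that leave the saddle points on the path as a whole? The transition state is early in both paths.

Next come the charges, and I begin with the ring carbons. On the path that joins C5 to C3, I find 0.01 e on C3 at the transition state of the nitro-bearing carbon at substituted carbon path and -0.13 e on C9. On the path that joins C5 to C9, I find -0.10 e on C9 at the transition state of the nitro-bearing carbon at unsubstituted carbon path and -0.01 e on C3.

I move to the carbon with the ethyl group. The charge on C5 at the transition state of the nitro-bearing carbon at substituted carbon path, 0.09 e, is more positive than that at the transition state of the nitro-bearing carbon at unsubstituted carbon path, 0.06 e. Then I check the methylene end. The charge on C6 at the transition state of the nitro-bearing carbon at unsubstituted carbon path, -0.25 e, is more positive than that at the transition state of the nitro-bearing carbon at substituted carbon path, -0.29 e.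

What about the two products? The reaction energy in electronic energy between the separate, relaxed molecules of the two sides at ωB97M-V/def2-TZVP//B3LYP-D3(BJ)/def2-SVP in the gas phase on the nitro-bearing carbon at substituted carbon path, -80.4 kcal/mol, is higher than that on the nitro-bearing carbon at unsubstituted carbon path, -81.7 kcal/mol.

I take one more look at the barriers. The barrier in electronic energy above the separated molecules at B3LYP-D3(BJ)/def2-SVP in the gas phase on the nitro-bearing carbon at substituted carbon path, -6.0 kcal/mol, and that on the nitro-bearing carbon at unsubstituted carbon path, -6.2 kcal/mol, are about the same.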